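On the left of `C/[N:9]=[C:6](\O)[C:5](=O)[OH:7]>>C[N:9]1[C:5](=O)[C:6]1(O)[OH:7]`, N9 carries a methyl group and is doubly bonded to C6, while C6 carries a hydroxyl group and is singly bonded to C5, the carbon of a carboxyl group whose hydroxyl oxygen is O7. In this step a carbon-nitrogen bond forms, a carbon-oxygen bond forms, a carbon-oxygen bond breaks and a carbon-nitrogen double bond becomes a single bond; the steps of its class, steps that start from one molecule, taken from a public data set and computed anew, all share this pattern of bonds between the same elements. Membership goes by the changing bonds and by which of them share an atom, not by what else the molecule bears; the largest member has 9 non-hydrogen atoms. The reactant is one open-chain molecule of seven non-hydrogen atoms. Four of them carry the change, linked in the order N9, C6, C5, O7, and each end of that chain must reach the carbon next to its own neighbour. C5-N9 forms, joining the nitrogen to the carboxyl carbon. C6-O7 forms, joining O7 to the carbon that carries the hydroxyl group. C5-O7 breaks, which takes O7 off the carboxyl carbon. C6-N9 drops to a single bond. At the saddle point the reacting atoms form a ring of four atoms. The product, `C[N:9]1[C:5](=O)[C:6]1(O)[OH:7]`, has a new three-membered ring of N9, C5 and C6: N9 is a ring nitrogen with its methyl group, C5 is a ring carbonyl carbon, and C6 bears two hydroxyl groups, one of them through O7. Geometries from B3LYP-D3(BJ)/def2-SVP; on them electronic energies in the gas phase, barriers from the minimum at the reactant end of the path. At B3LYP/def2-SVP this step's barrier is 81.8 kcal/mol, at B3LYP-D3(BJ)/def2-SVP 81.7 kcal/mol: a move by -0.1 kcal/mol. Of its class 74 steps are computed alike: for them that move has a median of -0.4 kcal/mol, and eight of ten lie between -1.6 kcal/mol and +0.2 kcal/mol: this step lies inside that span. A small median move, -0.4 kcal/mol: the allowance is what to mind; take the barrier at B3LYP/def2-SVP of a next step computed alike and add the median of its class; the barrier at B3LYP-D3(BJ)/def2-SVP should lie within 1.2 kcal/mol of that: of the steps counted, eight of ten or more bear that out. 0.1 kcal/mol is this step's miss with nothing added, 0.3 kcal/mol its miss with the median added (81.8 kcal/mol gives 81.4 kcal/mol, against 81.7 kcal/mol at B3LYP-D3(BJ)/def2-SVP); the second is within the allowance; on this step the median added makes the miss larger, not smaller. This step is one of the 74 steps counted.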